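Student: My notes quote several barriers for one and the same saddle point, so which number is the barrier?

Tutor: Let us begin with the drawing, before any energy: `Fc1cccc([C:1]#[N+:5][S-:2])c1.C[C:9]#[C:3]Br>>C[c:9]1[s:2][n:5][c:1](-c2cccc(F)c2)[c:3]1Br`. C1 carries a phenyl ring with one fluorine on it, and C1 is joined to N5, which is joined to S2. In the other partner, C3 and C9 are the two alkyne carbons: C3 carries a bromine atom and C9 carries a methyl group. C1-C3 forms and S2-C9 forms, so two new bonds join the partners. The product as drawn has a five-membered ring with sulfur and nitrogen next to each other. As drawn, from left to right, this step is a 1,3-dipolar cycloaddition of a nitrile sulfide to an alkyne.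

What is open? From which starting point is the climb counted? How far does its height move when the method changes on the same geometries? And what does a solvent model do to it?

We need a common footing to begin: the level is ωB97M-V/def2-TZVP//B3LYP-D3(BJ)/def2-SVP in the gas phase and the energies are given in electronic energy, unless something else is named; a barrier is counted from the separated molecules. For this saddle point the calculation finds a barrier in electronic energy above the separated molecules at ωB97M-V/def2-TZVP//B3LYP-D3(BJ)/def2-SVP in the gas phase that comes to 12.4 kcal/mol. The same saddle point also has a barrier in electronic energy above the complex of the two partners at ωB97M-V/def2-TZVP//B3LYP-D3(BJ)/def2-SVP in the gas phase that comes to 18.7 kcal/mol. The gap between the two zeros can also be read on the level used for the geometries. Counted from the complex of the two partners the barrier in electronic energy at B3LYP-D3(BJ)/def2-SVP in the gas phase is 7.9 kcal/mol higher than counted from the separated molecules. Keep basis-set superposition in mind: with a double-zeta basis, partners that sit close use each other's basis functions, so the complex and the saddle point both come out a few kcal/mol too low relative to the separated molecules.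

Now keep the geometries and change the method. On the geometries optimised at B3LYP-D3(BJ)/def2-SVP, the saddle point's and those of the minima on both sides, the barrier in electronic energy above the separated molecules in the gas phase comes to 9.1 kcal/mol at B3LYP-D3(BJ)/def2-SVP, 9.0 kcal/mol at B3LYP-D3(BJ)/6-31G(d), 13.7 kcal/mol at M06-2X/6-31G(d), 15.6 kcal/mol at ωB97X-D/def2-TZVP and 12.4 kcal/mol at ωB97M-V/def2-TZVP. Take the geometry's own level as the reference for each change. With that reference, in electronic energy in the gas phase, the change from B3LYP-D3(BJ)/def2-SVP to B3LYP-D3(BJ)/6-31G(d)//B3LYP-D3(BJ)/def2-SVP moves the barrier, counted from the separated molecules, by 0.1 kcal/mol, which counts as about the same. The next comparison has the same reference: in electronic energy in the gas phase, the change from B3LYP-D3(BJ)/def2-SVP to M06-2X/6-31G(d)//B3LYP-D3(BJ)/def2-SVP raises the barrier, counted from the separated molecules, by 4.6 kcal/mol. Likewise, in electronic energy in the gas phase, the change from B3LYP-D3(BJ)/def2-SVP to ωB97X-D/def2-TZVP//B3LYP-D3(BJ)/def2-SVP raises the barrier, counted from the separated molecules, by 6.5 kcal/mol.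

Last comes the medium, with each of two solvents treated by two continuum models. For the first solvent, going from the gas phase to a conductor-like polarizable continuum model of toluene at B3LYP-D3(BJ)/def2-SVP, in electronic energy, raises the barrier, counted from the separated molecules, by 1.1 kcal/mol, and going from the gas phase to the SMD (solvation model based on density) continuum model of toluene at B3LYP-D3(BJ)/def2-SVP, in electronic energy, raises the barrier, counted from the separated molecules, by 2.3 kcal/mol. For the second solvent, going from the gas phase to a conductor-like polarizable continuum model of acetonitrile at B3LYP-D3(BJ)/def2-SVP, in electronic energy, raises the barrier, counted from the separated molecules, by 2.3 kcal/mol, and going from the gas phase to the SMD (solvation model based on density) continuum model of acetonitrile at B3LYP-D3(BJ)/def2-SVP, in electronic energy, raises the barrier, counted from the separated molecules, by 2.8 kcal/mol.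

Where does the step lead? The step shows a -74.1 kcal/mol reaction energy in electronic energy between the minima at the two ends of the path at B3LYP-D3(BJ)/def2-SVP in the gas phase. The path ends with a -83.5 kcal/mol reaction energy in electronic energy between the minima at the two ends of the path at ωB97M-V/def2-TZVP//B3LYP-D3(BJ)/def2-SVP in the gas phase.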